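We put the step on the board: `COC(=O)C[N+:2](=[CH2:9])[O-:4].COC[C:8]#[C:6]C>>COC[C:8]1=[C:6](C)[O:4][N:2](CC(=O)OC)[CH2:9]1`. We start with what sits on the reacting atoms. C9 is a bare methylene end with two hydrogens. N2 carries a methylene that leads on to the methyl ester group, and O4 is the oxide oxygen beside it. On the other partner, C8 bears a methoxymethyl group and C6 bears a methyl group. As drawn, from left to right, this step is a 1,3-dipolar cycloaddition of a nitrone to an alkyne. Reading the labels, C9-C8 forms and O4-C6 forms, so two bonds form and a ring of five atoms closes, with N2, O4, C6, C8 and C9 in it. C9-N2 drops to a single bond, and C8-C6 stands as the double bond of the ring.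

What should we look for before any number? The forecaster reasoned that the two new bonds should more than pay for what the alkyne and the nitrone give up, so the step should run strongly downhill. It expected a barrier above that of a nitrone with a simple terminal alkyne because both alkyne carbons carry substituents.

Now we go to the saddle point and ask how high it stands. First we settle the terms: energies are given in electronic energy at ωB97M-V/def2-TZVP//B3LYP-D3(BJ)/def2-SVP in the gas phase and a barrier is counted from the separated molecules, unless something else is named. For the climb the calculation gives a barrier of 9.0 kcal/mol above the separated molecules, in electronic energy at ωB97M-V/def2-TZVP//B3LYP-D3(BJ)/def2-SVP in the gas phase. The blind forecast of 19.0 kcal/mol for the barrier in electronic energy above the separated molecules at ωB97M-V/def2-TZVP//B3LYP-D3(BJ)/def2-SVP in the gas phase proved 10.0 kcal/mol too high.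

Next we ask where that count begins. The path has a complex of the two partners at its reactant end, and that minimum is a starting point of its own. Counting from it, we write a barrier of 16.7 kcal/mol above the complex of the two partners, in electronic energy at ωB97M-V/def2-TZVP//B3LYP-D3(BJ)/def2-SVP in the gas phase.

How far apart do the two zeros lie? We put this question to the optimisation's own functional. Counted from the complex of the two partners the barrier in electronic energy at B3LYP-D3(BJ)/def2-SVP in the gas phase is 12.4 kcal/mol higher than counted from the separated molecules. Keep basis-set superposition in mind: with a double-zeta basis, partners that sit close use each other's basis functions, so the complex and the saddle point both come out a few kcal/mol too low relative to the separated molecules.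

Now we keep the structures exactly where they are and change only the method behind the energy. Side by side, with the saddle point and the minima on both sides kept as optimised at B3LYP-D3(BJ)/def2-SVP, the barrier in electronic energy above the separated molecules in the gas phase comes to 2.4 kcal/mol at B3LYP-D3(BJ)/def2-SVP, 4.5 kcal/mol at M06-2X/6-31G(d), 11.8 kcal/mol at ωB97X-D/def2-TZVP and 9.0 kcal/mol at ωB97M-V/def2-TZVP. We take two of these against the optimisation's own functional, one at a time. Going from B3LYP-D3(BJ)/def2-SVP to M06-2X/6-31G(d)//B3LYP-D3(BJ)/def2-SVP, in electronic energy in the gas phase, raises the barrier, counted from the separated molecules, by 2.1 kcal/mol. Next, going from B3LYP-D3(BJ)/def2-SVP to ωB97X-D/def2-TZVP//B3LYP-D3(BJ)/def2-SVP, in electronic energy in the gas phase, raises the barrier, counted from the separated molecules, by 9.4 kcal/mol.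

The medium comes last, and we stay on the optimisation's functional for it. We take one solvent through both continuum models. The barrier, counted from the separated molecules, rises by 2.8 kcal/mol on the way from the gas phase into a conductor-like polarizable continuum model of toluene, at B3LYP-D3(BJ)/def2-SVP, in electronic energy. Next, the barrier, counted from the separated molecules, rises by 3.8 kcal/mol on the way from the gas phase into the SMD (solvation model based on density) continuum model of toluene, at B3LYP-D3(BJ)/def2-SVP, in electronic energy. The other solvent gets the same treatment. The barrier, counted from the separated molecules, rises by 5.2 kcal/mol on the way from the gas phase into a conductor-like polarizable continuum model of acetonitrile, at B3LYP-D3(BJ)/def2-SVP, in electronic energy. Then the barrier, counted from the separated molecules, rises by 5.7 kcal/mol on the way from the gas phase into the SMD (solvation model based on density) continuum model of acetonitrile, at B3LYP-D3(BJ)/def2-SVP, in electronic energy.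

Where does the step lead once the ring has closed? We note a reaction energy of -43.1 kcal/mol between the minima at the two ends of the path, in electronic energy at B3LYP-D3(BJ)/def2-SVP in the gas phase. We write a reaction energy of -47.3 kcal/mol between the minima at the two ends of the path, in electronic energy at ωB97M-V/def2-TZVP//B3LYP-D3(BJ)/def2-SVP in the gas phase. We also have a reaction energy of -56.1 kcal/mol between the separate, relaxed molecules of the two sides, in electronic energy at ωB97M-V/def2-TZVP//B3LYP-D3(BJ)/def2-SVP in the gas phase. The blind forecast of -42.0 kcal/mol for the reaction energy in electronic energy between the separate, relaxed molecules of the two sides at ωB97M-V/def2-TZVP//B3LYP-D3(BJ)/def2-SVP in the gas phase proved 14.1 kcal/mol too high.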